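`COC(=O)c1cc[c:2]([S@+:1]([CH2-:9])[CH2:5][CH3:8])cc1`

Three carbon groups sit on the positively charged sulfur S1 of the reactant `COC(=O)c1cc[c:2]([S@+:1]([CH2-:9])[CH2:5][CH3:8])cc1`: an aryl ring joined through C2, with a methyl ester para to that carbon; an ethyl group joined through C5, whose end carbon C8 carries H8 among its hydrogens; and a methylene carbon C9 with a formal negative charge. The reaction as drawn is `COC(=O)c1cc[c:2]([S@+:1]([CH2-:9])[CH2:5][CH3:8])cc1>>COC(=O)c1cc[c:2]([S:1][CH3:9])cc1.[CH2:5]=[CH2:8]`. Reading the two sides against each other, H8-C9 forms, H8-C8 breaks and C5-S1 breaks, while C8-C5 rises to a double bond. The right side holds a neutral sulfide, with a methyl group on S1, beside ethene. As drawn, from left to right, this step is an alpha',beta elimination of a free sulfonium ylide over five centres, the ylide carbon taking the beta hydrogen, giving an alkene and a sulfide.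

How high is the barrier to these products, and how large is the reaction energy? How far do those two numbers differ from one level to another? The saddle point and the minima on both sides were optimised at B3LYP-D3(BJ)/def2-SVP in the gas phase; each other level below is a single point on those geometries. What follows is electronic energy at B3LYP-D3(BJ)/def2-SVP in the gas phase, with each barrier counted from the reactant at its lowest located minimum, wherever nothing else is named. For the step, the calculation gives an 11.8 kcal/mol barrier at B3LYP-D3(BJ)/def2-SVP in the gas phase, in electronic energy, above the reactant at its lowest located minimum. Its two sides are separated by a reaction energy of -30.8 kcal/mol at B3LYP-D3(BJ)/def2-SVP in the gas phase, in electronic energy, between the separate, relaxed molecules of the two sides.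

The first pair of single points uses another basis set. One member of the pair has a 12.8 kcal/mol barrier at B3LYP/6-31G(d)//B3LYP-D3(BJ)/def2-SVP in the gas phase, in electronic energy, above the reactant at its lowest located minimum. Its balance for the whole step is a reaction energy of -38.1 kcal/mol at B3LYP/6-31G(d)//B3LYP-D3(BJ)/def2-SVP in the gas phase, in electronic energy, between the separate, relaxed molecules of the two sides. The other member has a 12.9 kcal/mol barrier at B3LYP-D3(BJ)/6-31G(d)//B3LYP-D3(BJ)/def2-SVP in the gas phase, in electronic energy, above the reactant at its lowest located minimum. Going from B3LYP-D3(BJ)/def2-SVP to B3LYP-D3(BJ)/6-31G(d)//B3LYP-D3(BJ)/def2-SVP, in electronic energy in the gas phase, raises the barrier, counted from the reactant at its lowest located minimum, by 1.1 kcal/mol. For the whole step, this single point yields a reaction energy of -31.6 kcal/mol at B3LYP-D3(BJ)/6-31G(d)//B3LYP-D3(BJ)/def2-SVP in the gas phase, in electronic energy, between the separate, relaxed molecules of the two sides.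

The remaining three levels differ from the geometry's own level in both functional and basis set. Next in the series comes a 16.8 kcal/mol barrier at PBE0-D3(BJ)/def2-TZVP//B3LYP-D3(BJ)/def2-SVP in the gas phase, in electronic energy, above the reactant at its lowest located minimum. Going from B3LYP-D3(BJ)/def2-SVP to PBE0-D3(BJ)/def2-TZVP//B3LYP-D3(BJ)/def2-SVP, in electronic energy in the gas phase, raises the barrier, counted from the reactant at its lowest located minimum, by 5.0 kcal/mol. The same single point yields a reaction energy of -23.1 kcal/mol at PBE0-D3(BJ)/def2-TZVP//B3LYP-D3(BJ)/def2-SVP in the gas phase, in electronic energy, between the separate, relaxed molecules of the two sides.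

Two levels with one functional and different basis sets close the series. The first of them has a 17.1 kcal/mol barrier at ωB97X-D/6-311+G(d,p)//B3LYP-D3(BJ)/def2-SVP in the gas phase, in electronic energy, above the reactant at its lowest located minimum. Going from B3LYP-D3(BJ)/def2-SVP to ωB97X-D/6-311+G(d,p)//B3LYP-D3(BJ)/def2-SVP, in electronic energy in the gas phase, raises the barrier, counted from the reactant at its lowest located minimum, by 5.3 kcal/mol. Its figure for the whole step is a reaction energy of -31.7 kcal/mol at ωB97X-D/6-311+G(d,p)//B3LYP-D3(BJ)/def2-SVP in the gas phase, in electronic energy, between the separate, relaxed molecules of the two sides. The second has a 19.8 kcal/mol barrier at ωB97X-D/def2-TZVP//B3LYP-D3(BJ)/def2-SVP in the gas phase, in electronic energy, above the reactant at its lowest located minimum. Going from B3LYP-D3(BJ)/def2-SVP to ωB97X-D/def2-TZVP//B3LYP-D3(BJ)/def2-SVP, in electronic energy in the gas phase, raises the barrier, counted from the reactant at its lowest located minimum, by 8.0 kcal/mol. For the whole step, the series ends with a reaction energy of -27.4 kcal/mol at ωB97X-D/def2-TZVP//B3LYP-D3(BJ)/def2-SVP in the gas phase, in electronic energy, between the separate, relaxed molecules of the two sides.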